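I start with what is on the drawing. In `COC(=O)[C:7](C)=[N+:9]=[N-:6]` the diazo carbon C7 carries a methyl group and a methyl ester group, and it is joined to N9, which in turn is joined to the end nitrogen N6. In `CC[C:8](C)=[S:3]` the thiocarbonyl carbon C8 carries a methyl group and an ethyl group, and it is double-bonded to S3. The product as drawn is `CC[C@@:8]1(C)[N:6]=[N:9][C@@:7](C)(C(=O)OC)[S:3]1`. Its five-membered ring holds S3, C7, N9, N6 and C8, and the methyl and ester groups stay on C7 while the methyl and ethyl groups stay on C8.

The step drawn here, read from left to right, is a 1,3-dipolar cycloaddition of a diazo compound to a thiocarbonyl group.

Two bonds form: C7-S3 and N6-C8. C7-N9 drops to a single bond, and S3-C8 drops to a single bond. At the saddle point the reacting atoms form a ring of five atoms. The saddle point and the minima on both sides were optimised at B3LYP-D3(BJ)/def2-SVP, and those structures serve for every number below.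

When I plan a reaction, two questions come to mind. How high is the barrier at the level that found these structures? And how far does that number differ at the other levels, with the reaction energy beside it?

Here the level is B3LYP-D3(BJ)/def2-SVP in the gas phase, energies are told in electronic energy and a barrier is measured from the separated molecules, save where something else is named. For the way over the saddle point, the calculation has a barrier of 3.2 kcal/mol in electronic energy above the separated molecules at B3LYP-D3(BJ)/def2-SVP in the gas phase. The step as a whole comes with a -24.4 kcal/mol reaction energy in electronic energy between the separate, relaxed molecules of the two sides at B3LYP-D3(BJ)/def2-SVP in the gas phase.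

Applied as a single point to those same structures, the next level has a barrier of 5.6 kcal/mol in electronic energy above the separated molecules at M06-2X/6-31G(d)//B3LYP-D3(BJ)/def2-SVP in the gas phase. The two ends of the step are separated by a -31.3 kcal/mol reaction energy in electronic energy between the separate, relaxed molecules of the two sides at M06-2X/6-31G(d)//B3LYP-D3(BJ)/def2-SVP in the gas phase. In electronic energy in the gas phase, the change from B3LYP-D3(BJ)/def2-SVP to M06-2X/6-31G(d)//B3LYP-D3(BJ)/def2-SVP raises the barrier, counted from the separated molecules, by 2.4 kcal/mol.

Again as a single point on the same structures, the third level has a barrier of 7.4 kcal/mol in electronic energy above the separated molecules at ωB97X-D/def2-SVP//B3LYP-D3(BJ)/def2-SVP in the gas phase. For the step as a whole, this gives a -28.8 kcal/mol reaction energy in electronic energy between the separate, relaxed molecules of the two sides at ωB97X-D/def2-SVP//B3LYP-D3(BJ)/def2-SVP in the gas phase. In electronic energy in the gas phase, the change from B3LYP-D3(BJ)/def2-SVP to ωB97X-D/def2-SVP//B3LYP-D3(BJ)/def2-SVP raises the barrier, counted from the separated molecules, by 4.2 kcal/mol.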